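`N#Cc1ccc(-[n:4]2[n:9][n:1][c:3](C(F)(F)F)[n:7]2)cc1`

Notes to self on this tetrazole. N4 carries the para-cyanophenyl group, C3 carries the trifluoromethyl group, and N7 is bonded to both of those atoms in the ring. On the other side of the ring stand N9 and N1, and neither bears a substituent. The reaction as drawn: `N#Cc1ccc(-[n:4]2[n:9][n:1][c:3](C(F)(F)F)[n:7]2)cc1>>N#Cc1ccc([N-:4][N+:7]#[C:3]C(F)(F)F)cc1.[N:9]#[N:1]`.

Go through it atom by atom. The ring has five atoms, four nitrogens and one carbon, joined in the sequence N4, N9, N1, C3, N7 and back to N4. To the right of the arrow there are two separate fragments, so the ring has to open at two places, and two bonds break. C3-N1 breaks. N4-N9 breaks. Those two cuts release N9 and N1 as one unit, and that unit is dinitrogen, `[N:9]#[N:1]`. N9-N1 is drawn there as a triple bond.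

The three remaining ring atoms stay linked as an open chain, N4 to N7 to C3, and this is `N#Cc1ccc([N-:4][N+:7]#[C:3]C(F)(F)F)cc1`. C3-N7 is drawn in it as a triple bond. N7 bears a formal positive charge and N4 a formal negative charge, on neighbouring atoms, and the fragment as a whole is neutral. Now check the neighbours. C3 keeps N7 and the carbon of the trifluoromethyl group. N4 keeps N7 and the carbon of the aryl ring. N7 keeps both N4 and C3. The cyano group, at the far end of the aryl ring, has no bond on the list of changes, and neither do the three fluorines. Every atom of the reactant turns up in one of the two fragments: one molecule on the left, two on the right.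

Energies are electronic, at B3LYP-D3(BJ)/def2-SVP; the barrier is counted from the minimum at the reactant end of the path; each number in a solvent rests on single points at the gas-phase geometries and is set against the gas phase; 0.5 kcal/mol or less counts as about the same. The calculation gives this ring opening a barrier of 38.4 kcal/mol in the gas phase. With the conductor-like model, acetonitrile raises the barrier by 2.3 kcal/mol; toluene raises it by 1.3 kcal/mol. With SMD, acetonitrile raises the barrier by 3.6 kcal/mol; toluene raises it by 2.1 kcal/mol. The two continuum models part most for acetonitrile: SMD gives a barrier 1.3 kcal/mol higher than the conductor-like model. Charges are IAO charges. The labelled atoms are N4, N9, N1, C3 and N7, the atoms of the tetrazole ring as drawn: C3-N1 and N4-N9 break in this step, while C3-N7 and N9-N1 are drawn as triple bonds in the products. At the transition state the labelled atoms bear 0.54 e less charge, signs aside, than at the reactant end of the path. Of every 100 steps computed alike whose labelled atoms bear over 0.10 e less charge, signs aside, at the transition state, acetonitrile in the conductor-like model lowers the barrier in 31, leaves it about the same in 35 and raises it in 34: this step is one of the 34 with the higher barrier; in SMD acetonitrile raises this step's barrier.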